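The two reactants, `[H]/N=[CH:4]\[C:8](C)=[C:7](\O)[O:9]C` and `[H]/N=[CH:4]\[C:8](C)=[C:7](\N)[O:9]C`, share one skeleton. C4 is the imine carbon and is bonded to C8. C8 carries a methyl group and is double-bonded to C7. C7 carries the methoxy oxygen O9 and, beside it, the one group that varies: a hydroxy group in one member, an amino group in the other. The labelled reaction of the hydroxy member is `[H]/N=[CH:4]\[C:8](C)=[C:7](\O)[O:9]C>>[H]/N=[CH:4]\[O:9]C.C[C:8]#[C:7]O`. Between reactant and products C4-O9 forms, C8-C4 breaks and C7-O9 breaks, and in the drawn products C7 and C8 share a triple bond. The four reacting atoms make a ring of four at the saddle point. The varied group sits directly on C7, an atom that gives up a bond.

From the structures the forecaster reasoned that C7 would be short of electrons at the saddle point, since it expected the oxygen to be leaving with its electrons while the triple bond was only beginning to build. It reasoned that a lone pair on the neighbouring group should ease this moment. The forecaster judged nitrogen to be the stronger donor of the two, so the amino group was expected to steady C7 better than the hydroxy group would. The forecaster thought the same donation should support the aminoalkyne product as well. It reasoned further that a contact between the hydroxy hydrogen and O9 might steady the hydroxy reactant a little.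

For the energies, what follows is electronic energy at B3LYP-D3/TZVP in the gas phase wherever nothing else is named, with each barrier counted from the reactant as the data set optimised it on its own. The energies are the RGD1 data set's own, at B3LYP-D3/TZVP; the set assigned each saddle point to its reaction with a trained classifier and reports no path followed from any of them at a DFT level; bond orders and charges are ours, at B3LYP-D3(BJ)/def2-SVP on the data set's geometries. On the two barriers: the blind forecast that the amino member would have the lower barrier holds: the barrier in electronic energy at B3LYP-D3/TZVP in the gas phase (above the reactant as the data set optimised it on its own) for the amino member, 80.4 kcal/mol, is lower than that for the hydroxy member, 93.8 kcal/mol. The calculation gives the difference directly: the barrier in electronic energy at B3LYP-D3/TZVP in the gas phase (above the reactant as the data set optimised it on its own) of the hydroxy member lies 13.4 kcal/mol above that of the amino member. On the size of the gap: the blind forecast of 5.0 kcal/mol for the gap by which the amino member would lie below the other, both barriers taken in electronic energy at B3LYP-D3/TZVP in the gas phase (above the reactant as the data set optimised it on its own), came out 8.4 kcal/mol too small. For the two product sides the calculation finds that the reaction energy in electronic energy at B3LYP-D3/TZVP in the gas phase (between the molecules of the two sides, each as the data set optimised it on its own) for the amino member, 36.8 kcal/mol, is lower than that for the hydroxy member, 43.5 kcal/mol.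

The transition states come next, and bond orders are Wiberg bond orders in the IAO basis, at B3LYP-D3(BJ)/def2-SVP on the data set's geometries. The bond at the substituted carbon is C7-O9. In the calculated geometries C7-O9 at the transition state of the hydroxy member, 2.06 Å, is shorter than that bond at the transition state of the amino member, 2.18 Å. On its change in bond order: C7-O9 stands at 77% of its change in bond order at the transition state of the hydroxy member, and C7-O9 stands at 82% of its change in bond order at the transition state of the amino member. The oxygen that C7 gives up is taken by C4. For this new bond the calculation finds that C4-O9 at the transition state of the amino member, 1.65 Å, is longer than that bond at the transition state of the hydroxy member, 1.61 Å, and the share of its change in bond order that C4-O9 has made at the transition state of the amino member, 57%, and that at the transition state of the hydroxy member, 61%, are about the same. Within each member the two bonds to oxygen can be set side by side: at the transition state of the hydroxy member, C4-O9 is less advanced than C7-O9, and C7-O9 is further along than C4-O9 at the transition state of the amino member. The remaining bond is the carbon-carbon bond C8-C4. The calculation finds that the share of its change in bond order that C8-C4 has made at the transition state of the hydroxy member, 36%, is larger than that at the transition state of the amino member, 26%. Against the new bond to oxygen, at the transition state of the hydroxy member, C8-C4 is less advanced than C4-O9, and at the transition state of the amino member, C4-O9 is further along than C8-C4. On the position of the saddle point, the transition state is central in both members. And the length of C8-C4 at the transition state? In this pair the lower barrier in electronic energy at B3LYP-D3/TZVP in the gas phase goes with the shorter C8-C4 distance at the transition state.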